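`c1cc(cc[c:6]1[O-:2])F`

Both reactions share the substrate `N#Cc1[c:7](cc(N(c2cc(-c3ccccc3)ccc2C)CC)cc1)[Cl:8]`, and both share the same bond changes: C7-O2 forms and C7-Cl8 breaks in the same step, giving chloride as one product. In this substrate, C7 carries Cl8 and stands next to the ring carbon that bears the cyano group. The only change lies in the partner that supplies O2: the 4-fluorophenoxide `c1cc(cc[c:6]1[O-:2])F` in one reaction and the isopropoxide `C(C)(C)[O-:2]` in the other. In the 4-fluorophenoxide, O2 is bonded to C6, a ring carbon para to the fluorine; in the isopropoxide, O2 is bonded to a carbon that bears two methyl groups. Of the reacting atoms, O2 is therefore the one whose surroundings are changed, whereas C7 and Cl8 belong to the common substrate. Two questions are open. What does the change of partner do to the barrier, and what does it do to the two reacting bonds at the transition state? For the energies, the zero is the two partners' complex, in gas-phase electronic energy. The origin of the geometries and energies is a neural network potential named OrbMol v2. For the barrier, from the 4-fluorophenoxide member to the isopropoxide member the barrier goes down by 9.4 kcal/mol, from 23.1 kcal/mol to 13.7 kcal/mol. At the saddle point, the bond to ask about next is the one that O2 makes to the substrate: C7-O2 at the transition state of the isopropoxide member, 2.02 Å, is longer than that bond at the transition state of the 4-fluorophenoxide member, 1.81 Å. The other reacting bond lies wholly within the common substrate, and for this bond C7-Cl8 at the transition state of the 4-fluorophenoxide member, 1.79 Å, and that bond at the transition state of the isopropoxide member, 1.76 Å, are about the same. The products are the two ethers `c1(N(c2cc(c(cc2)C#N)Oc2ccc(F)cc2)CC)c(C)ccc(c1)-c1ccccc1` and `C(Oc1c(ccc(c1)N(c1c(ccc(-c2ccccc2)c1)C)CC)C#N)(C)C`, each formed beside chloride. For the step as a whole, the reaction energy from one end of the path to the other, the products staying together as one complex for the isopropoxide member, -49.1 kcal/mol, is lower than that for the 4-fluorophenoxide member, -22.6 kcal/mol. Each step is an attack of an anion at a halogen-bearing aromatic carbon. The start is one located arrangement of the partners, in one conformer, which need not be the lowest. The potential approximates ωB97M-V in def2-TZVPD. The energy of the saddle point was lowered by three tenths of a kcal/mol, to agree with DFT on steps of this kind.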